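What does water do to this ring ketone, `C[CH:2]1NC(N)[C:5]1=O.[OH2:4]>>C[CH2:2]NC(N)[C:5](=O)[OH:4]`, and how high is the barrier of that step?

At the saddle point the bonds change in a ring of four atoms: C2, C5, O4 and H4. A class here gathers steps in which the same bonds change; in this step a carbon-hydrogen bond forms, a carbon-oxygen bond forms, a carbon-carbon bond breaks and a hydrogen-oxygen bond breaks; its fellow members are steps that start from two molecules, from a public data set, recomputed here. Of a structure only the changing bonds, and which of them have an atom in common, decide on membership; 10 non-hydrogen atoms is the largest member's size.

Start with the ketone. Its four-membered ring runs from C2 through a nitrogen bearing one hydrogen, then through a carbon bearing an amino group and one hydrogen, to C5, and C5 is bonded to C2. C2 carries a methyl group and one hydrogen. C5 is the carbonyl carbon, doubly bonded to its oxygen, and it has no hydrogen. Water supplies O4 and H4, with a second hydrogen on O4. C2-C5 breaks, and this opens the ring. O4-H4 breaks as well. C5-O4 forms, and C2-H4 forms. The product is an open chain with a carboxylic acid group: C5 now bears the doubly bonded oxygen, the hydroxyl group of O4 and the carbon with the amino group. C2 now bears the methyl group, the nitrogen and two hydrogens, the former H4 among them, which makes an ethyl group on that nitrogen.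

B3LYP-D3(BJ)/def2-SVP, gas phase, for energies, geometries and harmonic frequencies alike; in this class two molecules meet at the saddle point, and both barriers count from the separated molecules. At absolute zero the vibrations still hold energy, the zero-point energy; its change up to the saddle point corrects the electronic barrier. +0.1 kcal/mol: that is the correction of this step, whose barrier is 40.5 kcal/mol in electronic energy and 40.6 kcal/mol with zero-point energy. Among 66 steps of this class the correction runs from -4.1 kcal/mol to -1.3 kcal/mol in four cases of five, with -3.2 kcal/mol as its median; the step told here lies over that range. With 3.2 kcal/mol taken off, the electronic barrier met the barrier with zero-point energy within 1.9 kcal/mol in at least four of five counted steps; the same serves for a further step of the class. On this step the rule predicts 37.3 kcal/mol, the calculation finds 40.6 kcal/mol, 3.3 kcal/mol away, outside the margin.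

How often such an estimate holds was counted on some computed cases of the class; for further cases it may hold less often.

This step's electronic barrier is better taken from ωB97M-V/def2-TZVP, which on the same geometries gives 51.7 kcal/mol.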